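`CC(C)(C)[C:6]1=[CH:5][C@@H:3]2[O:8][C:7](=O)[C@@:2]1(Cl)[CH:1]=[CH:11]2>>O=[C:7]=[O:8].CC(C)(C)[c:6]1[c:2](Cl)[cH:1][cH:11][cH:3][cH:5]1`

`O=[C:7]1[O:8][C@@H:3]2[CH:11]=[CH:1][C@@:2]1(Cl)[C:6](C(F)F)=[CH:5]2>>O=[C:7]=[O:8].FC(F)[c:6]1[c:2](Cl)[cH:1][cH:11][cH:3][cH:5]1`

One class holds both reactions shown: taken from left to right as drawn, either one is a retro-Diels-Alder loss of carbon dioxide from the bicyclic adduct of a 2-pyrone and an alkyne.

The single change between the two structures is the group on C6: a tert-butyl group in the tert-butyl member, a difluoromethyl group in the difluoromethyl member. The left-hand side of each reaction holds one bicyclic molecule with the bridgehead atoms C2, which carries chlorine, and C3. Three bridges join these atoms: the double bond C6-C5, the double bond C1-C11, and the ester link of C7 and O8, with a carbonyl group on C7. The right-hand side holds two molecules: carbon dioxide, built from C7, O8 and the carbonyl oxygen, and a benzene ring of C1, C2, C3, C5, C6 and C11. In both members, two bonds are gone: C2-C7 and C3-O8. No new bond joins atoms that stand apart on the left. O8-C7 rises to a double bond, and C2-C1, C2-C6, C11-C3 and C3-C5 gain double-bond character. C1-C11 and C6-C5, double bonds on the left, are bonds of the benzene ring on the right. On the left, the changed group stands on C6, an atom of the C6-C5 double bond. C6 is bonded to C2, one end of the broken C2-C7 bond, and lies two bonds from C3, one end of the broken C3-O8 bond. On the right, the group stands on the ring atom C6, next to C2.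

The four reaction energies are computed at B3LYP-D3(BJ)/def2-SVP for the gas phase; reactants and products keep the structures optimised at B3LYP-D3(BJ)/def2-SVP, where their harmonic frequencies are computed as well; which member has the lower, that is the more negative, reaction energy is said only for differences above 1.0 kcal/mol; both reaction energies are defined alike: the difference between the separate, relaxed molecules of the two sides, with the left-hand side subtracted; in the free energies the temperature is 298.15 K and each molecule is an ideal gas at 1 atm; both reactions split one molecule into two; the entropy gained with the new free motion enters only the free energy, with a minus sign.

In electronic energy the reaction energy of the tert-butyl member is -49.1 kcal/mol and that of the difluoromethyl member -52.8 kcal/mol, so that the difluoromethyl member lies 3.7 kcal/mol lower.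

For the reaction energy in free energy the calculation returns -62.2 kcal/mol for the tert-butyl member and -66.1 kcal/mol for the difluoromethyl member: the difluoromethyl member is lower in reaction energy by 3.9 kcal/mol.

Subtracting the tert-butyl member's reaction energy from the difluoromethyl member's gives the energy of a formal exchange: the difluoromethyl member's reaction forwards, the tert-butyl member's backwards.

As the kind of energy changes, the tert-butyl member's reaction energy shifts by -13.1 kcal/mol, the difluoromethyl member's by -13.3 kcal/mol; the difference was -3.7 kcal/mol and becomes -3.9 kcal/mol: a change of 0.2 kcal/mol.

In this class, where 326 pairs of 245 reactions are counted, the median sizes are 13.4 kcal/mol for the shift of a reaction energy and 0.4 kcal/mol for the change of a difference; in eight pairs out of ten the change stays at 0.8 kcal/mol or less; of 247 pairs with a lower member in electronic energy, that member is still the lower in free energy in 213, the other one in none, and the call is too close in 34; this pair was itself counted.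

Given a further pair from this class, the difference in free energy can be put equal to the one in electronic energy, a rule that is off by 0.8 kcal/mol or less eight times out of ten; in 213 of the 247 ranked pairs the lower member stays the same; single reaction energies are shifted at least twice as much, 13.4 kcal/mol against 0.4 kcal/mol in the median; what is measured is the change of the kind of energy, not the error of the harmonic treatment.

The rule, applied to this pair, misses by 0.2 kcal/mol, within the 0.8 kcal/mol allowed; the ranking is the same both times: the difluoromethyl member lies lower in electronic energy and in free energy.

How often such an estimate holds was counted on some computed cases of the class; for further cases it may hold less often.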